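Groups at the reacting atoms, read straight off the drawing: `C[C:5]#[N+:6][O-:7].C[C:1](C)=[CH:3]C=O>>C[C:5]1=[N:6][O:7][C@@H:3](C=O)[C:1]1(C)C`.

As drawn, from left to right, this step is a 1,3-dipolar cycloaddition of a nitrile oxide to an alkene.

The left side has two separate molecules. One is the nitrile oxide `C[C:5]#[N+:6][O-:7]`: a methyl group sits on C5, C5 is triple-bonded to N6, and O7 is the terminal atom, with a formal plus charge on N6 and a formal minus charge on O7. The other is the unsaturated aldehyde `C[C:1](C)=[CH:3]C=O`. The two ends of its double bond C1-C3 carry different groups: C1 bears two methyl groups and no hydrogen, while C3 bears one hydrogen and the formyl group.

The right side has one molecule, `C[C:5]1=[N:6][O:7][C@@H:3](C=O)[C:1]1(C)C`, with a five-membered ring made of C5, N6, O7, C3 and C1. Two bonds are new. C5-C1 forms, joining the nitrile oxide carbon to the end of the alkene with the two methyl groups. O7-C3 forms, joining the oxygen to the end with the formyl group. C1-C3 drops to a single bond. C5-N6 is drawn triple on the left and double on the right. The formal charges on N6 and O7 are gone from the drawing. C1 is now a quaternary carbon, and C3 is a stereocentre, drawn with one definite configuration.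

For both reaction energies the reactant side's energy is taken off the product side's: a difference between the separate, relaxed molecules of the two sides; the class is one in which two molecules become one; everything here is at B3LYP-D3(BJ)/def2-SVP in the gas phase, the geometries and harmonic frequencies too.

For this step the calculation gives a reaction energy of -34.3 kcal/mol in electronic energy and of -30.6 kcal/mol with zero-point energy: its correction is +3.7 kcal/mol.

Every vibration keeps some energy even at absolute zero, its zero-point energy; where two molecules join, part of their translation and rotation turns into new vibrations, which add to the product side's zero-point energy.

For the 22,029 computed steps of whatever class in which two molecules become one, the largest with 28 non-hydrogen atoms, the corrections have their median at +4.5 kcal/mol; +3.4 kcal/mol to +5.6 kcal/mol holds four in five; without a class to go by, the estimate is the electronic reaction energy plus 4.5 kcal/mol, give or take 1.1 kcal/mol. That margin comes from the classes counted, most of them cycloadditions, and holds less often outside them.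

Set apart as this class, 1,539 counted steps show a median correction of +3.8 kcal/mol, with +3.0 kcal/mol to +4.6 kcal/mol for four in five; the step told here stands inside that range.

On a further step of the class the estimate of the reaction energy with zero-point energy is its electronic reaction energy plus 3.8 kcal/mol, give or take 0.8 kcal/mol, that range's farthest reach from its median; the two margins come from how far the corrections scatter; the error of the level itself is in neither.

On this step, by the count of molecules alone, -34.3 kcal/mol plus 4.5 kcal/mol gives -29.8 kcal/mol, 0.8 kcal/mol from the computed -30.6 kcal/mol: inside the count's margin of 1.1 kcal/mol.

With the class's median instead, -34.3 kcal/mol plus 3.8 kcal/mol makes -30.5 kcal/mol, 0.1 kcal/mol away from the computed -30.6 kcal/mol, inside the class's margin of 0.8 kcal/mol; here the class's rule comes nearer. This step's electronic reaction energy is better taken from ωB97M-V/def2-TZVP, which on the same geometries gives -44.1 kcal/mol.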